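What gets joined to what when these two molecules meet?

Start with what sits at the reacting atoms in `Cl[C:4]#[N+:8][O-:9].COC[CH:2]=[S:1]>>COC[C@@H:2]1[O:9][N:8]=[C:4](Cl)[S:1]1`: C4 carries a chlorine atom, and C2 carries a hydrogen atom and a methoxymethyl group. As drawn, from left to right, this step is a 1,3-dipolar cycloaddition of a nitrile oxide to a thiocarbonyl group.

On the left stands `[O-:9][N+:8]#[C:4]Cl`, a chain of chlorine, C4, N8 and O9, with a triple bond C4-N8, a formal positive charge on N8 and a formal negative charge on O9. Beside it stands `COC[CH:2]=[S:1]`, whose C2 is double-bonded to S1. On the right stands one neutral molecule, `COC[C@@H:2]1[O:9][N:8]=[C:4](Cl)[S:1]1`, with a five-membered ring of S1, C2, O9, N8 and C4. Two bonds are new there: C4-S1 forms, joining the chlorine-bearing carbon to the sulfur, and O9-C2 forms, joining the oxygen to the thiocarbonyl carbon. C4-N8 drops to a double bond, and S1-C2 drops to a single bond. C2 is a stereocentre in the product, drawn with one defined configuration.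

The comparison is of electronic energies in the gas phase; the geometries come from B3LYP-D3(BJ)/def2-SVP and stay the same at both levels; a reaction energy is the difference between the separate, relaxed molecules of the two sides. At B3LYP-D3(BJ)/def2-SVP this step's reaction energy is -51.3 kcal/mol; at ωB97M-V/def2-TZVP it is -58.8 kcal/mol; that is a shift of -7.5 kcal/mol. In this class, with 71 steps counted, the median shift is -7.5 kcal/mol, with eight of ten between -9.4 kcal/mol and -6.5 kcal/mol; among those counted, this step lies inside that span. For a further step in this class, the estimate of the reaction energy at ωB97M-V/def2-TZVP is the value at B3LYP-D3(BJ)/def2-SVP less 7.5 kcal/mol, usually to within 1.9 kcal/mol (how far the span above reaches from its median); what the margin covers is the shift's spread among the counted steps, not the error of either level. Worked on this step, -51.3 kcal/mol less 7.5 kcal/mol makes -58.8 kcal/mol: the value at ωB97M-V/def2-TZVP, to the tenth.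

How often such an estimate holds was counted on some computed cases of the class; for further cases it may hold less often.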